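What happens in the step `C[C@H:3]([O:4][CH3:9])[CH:6]=[O:5]>>[O:4]=[CH2:9].C/[CH:3]=[CH:6]/[OH:5]`: which bonds change, how high is the barrier, where does the transition state lie, and do the bonds change in one stage?

C3 carries a methyl group, a hydrogen, the ether oxygen O4 and the formyl carbon C6. C6 is doubly bonded to O5, which places an aldehyde group right next to C3. On its other side O4 carries the methyl carbon C9, and H9 is one of the three hydrogens of that methyl group. The reactant `[CH3:9][O:4][C@@H:3](C)[CH:6]=[O:5]` is therefore an ether and an aldehyde in one molecule. On the right stand formaldehyde `[CH2:9]=[O:4]`, made up of C9 and O4, and the enol `C/[CH:3]=[CH:6]/[OH:5]`, which contains C3, C6 and O5, with the former H9 now on O5.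

Comparing the two sides fixes the bonds. O5-H9 forms, while C9-H9 and O4-C3 break. C9-O4 rises to a double bond, C3-C6 rises to a double bond, and C6-O5 drops to a single bond. H9, C9, O4, C3, C6 and O5 are the reacting atoms, and at the transition state they form a ring of six atoms.

From these structures the forecaster reasoned that the step would be costly. It argued that a strong carbon-oxygen single bond would have to break and that the hydrogen would have to leave a methyl group that it mistakenly took to be unactivated, though the C-H bonds there are α to the ether oxygen. It expected the closed ring to keep the barrier under that of a homolytic bond cleavage. The forecaster reasoned that H9 would stay immobile on its methyl group until negative character developed on O4 and on the enolate fragment. It expected that character to come from the stretching of O4-C3. O4-C3 should therefore be considerably stretched before H9 had moved far, with O5-H9 forming later, on the descent. The forecaster judged the step to be uphill, so the transition state should be late. It expected one concerted stage through a single saddle, with no plateau.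

Now the path itself. Unless something else is named, an energy here is an electronic energy at B3LYP-D3(BJ)/def2-SVP in the gas phase, and a barrier is counted from the minimum at the reactant end of the path. By bond order is meant the Wiberg bond order in the IAO basis, by charge the IAO charge.

Three bonds are worth watching along the way: O5-H9, C9-H9 and O4-C3. Begin near the start of the stretch and look at H9, which lies between C9 and O5 in the ring, and at O4. At 2% of the stretch of the path in which the bonds change the electronic energy at B3LYP-D3(BJ)/def2-SVP in the gas phase is 13.2 kcal/mol above the minimum at the reactant end of the path, with O5-H9 at 1.85 Å (bond order 0.04), C9-H9 at 1.09 Å (0.91), O4-C3 at 1.51 Å (0.89).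

What do the three bonds look like at the top of the climb? At 62% of that stretch the energy is 51.9 kcal/mol, with O5-H9 at 1.22 Å (bond order 0.45), C9-H9 at 1.37 Å (0.43), O4-C3 at 1.97 Å (0.40). How high is that top? The calculation finds a barrier of 51.9 kcal/mol in electronic energy above the minimum at the reactant end of the path at B3LYP-D3(BJ)/def2-SVP in the gas phase. Beside it stands a barrier of 60.7 kcal/mol in electronic energy above the minimum at the reactant end of the path at ωB97M-V/def2-TZVP//B3LYP-D3(BJ)/def2-SVP in the gas phase. On the height, the blind forecast of 45.0 kcal/mol for the barrier in electronic energy above the minimum at the reactant end of the path at B3LYP-D3(BJ)/def2-SVP in the gas phase lies 6.9 kcal/mol under the calculated value.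

Where does the transition state lie? The transition state lies at 62% of the stretch of the path in which the bonds change. The blind forecast that the transition state would be late does not hold: judged by how far the bond changes have come, the transition state is central.

Do the bonds change together or one after the other? The mark to read for each bond is where it is half changed. O4-C3 is half changed at 58% of the stretch of the path in which the bonds change, and O5-H9 is half changed at 61% of that stretch. C9-H9 is half changed at 61% of that stretch. At the transition state, O4-C3 and O5-H9 are about equally far along. As for the sequence of these two bonds, the blind forecast that O4-C3 would change before O5-H9 along the path stays open: the calculation does not settle it. The course of the whole path: the forecast that the path would run in one stage holds: along the path the bonds change in one stage.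

Past the saddle the same three bonds come into view once more, near the close of the stretch. At 97% of the stretch of the path in which the bonds change the electronic energy at B3LYP-D3(BJ)/def2-SVP in the gas phase is 37.4 kcal/mol above the minimum at the reactant end of the path, with O5-H9 at 0.99 Å (bond order 0.79), C9-H9 at 1.80 Å (0.07), O4-C3 at 2.20 Å (0.10). At 97% of that stretch the path is not yet at its end: the energy there lies 25.9 kcal/mol above the minimum at the product end of the path. The calculation gives a reaction energy of 11.5 kcal/mol in electronic energy between the minima at the two ends of the path at B3LYP-D3(BJ)/def2-SVP in the gas phase.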